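`[CH2:9]=[O+:3][O-:5].CC(=O)N(C)[C:4](C)=[CH2:8]>>CC(=O)N(C)[C@@:4]1(C)[O:5][O:3][CH2:9][CH2:8]1`

`[CH2:9]=[O+:3][O-:5].C[C:4](c1ccccc1)=[CH2:8]>>C[C@:4]1(c2ccccc2)[O:5][O:3][CH2:9][CH2:8]1`

Taken from left to right as drawn, each of the two reactions is a 1,3-dipolar cycloaddition of a carbonyl oxide to an alkene.

The single change between the two structures is the group on C4: the acetyl(methyl)amino member carries an acetyl(methyl)amino group there, joined to C4 through its nitrogen, and the phenyl member carries a phenyl group, joined through a ring carbon. On the left-hand side of each reaction stand two separate molecules: the carbonyl oxide, with C9 double-bonded to O3, a formal positive charge on O3 and a formal negative charge on O5, and an alkene whose C4 is double-bonded to the methylene carbon C8. On the right-hand side stands one molecule, a five-membered ring with two neighbouring oxygen atoms. The ring runs through C4, O5, O3, C9 and C8. Two bonds are new there: C9-C8 forms between the two carbon ends, and O5-C4 forms between the terminal oxygen and the substituted alkene carbon. C9-O3 drops to a single bond, C8-C4 drops to a single bond, and the formal charges are gone. The changed group sits directly on C4 on both sides: on the left on an alkene carbon, on the right on a ring carbon bonded to O5 and C8.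

The same structures, those optimised in the gas phase, are used in both media; lower means further towards the negative; at 1.0 kcal/mol or less apart, two reaction energies are too close to call; both reaction energies are defined alike: the difference between the separate, relaxed molecules of the two sides, with the left-hand side subtracted; the reaction energies compared are electronic ones, from the single level B3LYP-D3(BJ)/def2-SVP.

The reaction energies in the gas phase are -71.5 kcal/mol (the acetyl(methyl)amino member) and -67.8 kcal/mol (the phenyl member); the acetyl(methyl)amino member's reaction energy is the lower of the two, by 3.7 kcal/mol.

The acetyl(methyl)amino member has a reaction energy of -65.5 kcal/mol in a conductor-like polarizable continuum model of acetonitrile, the phenyl member one of -63.1 kcal/mol; the two differ by 2.4 kcal/mol, with the acetyl(methyl)amino member the lower.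

Run the phenyl member's reaction forwards and the acetyl(methyl)amino member's backwards, on paper: the energy of that exchange is the phenyl member's reaction energy less the acetyl(methyl)amino member's.

Putting the conductor-like model of acetonitrile in place of the gas phase shifts the acetyl(methyl)amino member's reaction energy by +6.0 kcal/mol and the phenyl member's by +4.7 kcal/mol; the difference between the two changes by 1.3 kcal/mol, from +3.7 kcal/mol to +2.4 kcal/mol.

For this class the count runs over 196 pairs, which draw on 175 reactions: one reaction energy shifts by 4.6 kcal/mol and a pair's difference by 0.6 kcal/mol (median sizes); in eight pairs out of ten the difference changes by 1.1 kcal/mol at most; for the 136 pairs that can be ranked in the gas phase, the ranking in the conductor-like model of acetonitrile is the same in 127, reversed in none and too close to call in 9; this pair was itself counted for the class.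

For one more pair from the class, estimate the difference in the conductor-like model of acetonitrile by the one in the gas phase; eight times out of ten the two lie within 1.1 kcal/mol; of the 136 ranked pairs the ranking survives in 127; single reaction energies are shifted at least twice as much, 4.6 kcal/mol against 0.6 kcal/mol in the median; whether the continuum model is right in itself, these counts do not say.

This pair: a change of 1.3 kcal/mol in the difference, outside the 1.1 kcal/mol that covers eight pairs in ten; the acetyl(methyl)amino member stays the lower member, in the gas phase and in the conductor-like model of acetonitrile.

How often such an estimate holds was counted on some computed cases of the class; for further cases it may hold less often.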